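Question: for the rearrangement `C=[CH:4][CH:1](N)[C:7](N)=[O:9]>>C=[CH:4][O:9]/[C:7](N)=[CH:1]/N`, how high is the barrier, and how does that number differ among the levels applied to the same optimised structures?

At the saddle point the reacting atoms C1, C4, O9 and C7 form a ring of four atoms. In the reactant `C=[CH:4][CH:1](N)[C:7](N)=[O:9]`, C1 carries an amino group, the vinyl carbon C4 and the amide carbon C7, and C7 is doubly bonded to O9. In the product `C=[CH:4][O:9]/[C:7](N)=[CH:1]/N`, the vinyl group stands on O9. One bond forms and one breaks. C4-O9 forms. C1-C4 breaks. C1-C7 rises to a double bond, and C7-O9 drops to a single bond. The vinyl group thus leaves carbon and arrives on the amide oxygen, with C7 as the atom between its old and its new place.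

Three questions are open. What does this migration cost? What does each of the other levels give for that cost? How do the product and the reactant compare in energy?

The convention comes first: the level is B3LYP-D3(BJ)/def2-SVP in the gas phase and the energies are given in electronic energy, unless something else is named; a barrier is counted from the minimum at the reactant end of the path. The saddle point and the minima on both sides were optimised at that level, and every other level is a single point on those structures.

For the climb to the saddle point, with the saddle point and the minima on both sides kept as optimised at B3LYP-D3(BJ)/def2-SVP, the barrier in electronic energy above the minimum at the reactant end of the path in the gas phase comes to 85.4 kcal/mol at B3LYP-D3(BJ)/def2-SVP, 85.0 kcal/mol at B3LYP/def2-SVP and 85.9 kcal/mol at ωB97M-V/def2-TZVP.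

Now the two ends of the path. At the level of the geometries the calculation finds a 31.2 kcal/mol reaction energy in electronic energy between the minima at the two ends of the path at B3LYP-D3(BJ)/def2-SVP in the gas phase. The second level yields a 30.5 kcal/mol reaction energy in electronic energy between the minima at the two ends of the path at B3LYP/def2-SVP//B3LYP-D3(BJ)/def2-SVP in the gas phase. The third level returns a 31.2 kcal/mol reaction energy in electronic energy between the minima at the two ends of the path at ωB97M-V/def2-TZVP//B3LYP-D3(BJ)/def2-SVP in the gas phase.

What remains are the shifts of the barrier against the level of the geometries, in the same order of levels. As computed, going from B3LYP-D3(BJ)/def2-SVP to B3LYP/def2-SVP//B3LYP-D3(BJ)/def2-SVP, in electronic energy in the gas phase, moves the barrier, counted from the minimum at the reactant end of the path, by 0.5 kcal/mol, which counts as about the same. For the remaining level, going from B3LYP-D3(BJ)/def2-SVP to ωB97M-V/def2-TZVP//B3LYP-D3(BJ)/def2-SVP, in electronic energy in the gas phase, moves the barrier, counted from the minimum at the reactant end of the path, by 0.5 kcal/mol, which counts as about the same.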